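Look at the step as drawn, `O=[C:7]1NC[C@@H:6]2[N:2]1[CH2:3]2>>O=[C:7]1NC[C@H:6]1[N:2]=[CH2:3]`: C7 carries the carbonyl oxygen, C6 carries a hydrogen and a ring methylene group, C3 is itself a methylene group, and N2 is bonded to all three of these carbons. A carbon-carbon bond forms, a carbon-carbon bond breaks, a carbon-nitrogen bond breaks and a carbon-nitrogen single bond becomes a double bond: this pattern the step shares with the other members of its class, steps that start from one molecule, all from two public data sets, all recomputed at one level. Of a structure only the changing bonds, and which of them have an atom in common, decide on membership; 10 non-hydrogen atoms is the largest member's size. What is the reactant, then? It is two fused rings sharing C6 and N2. The five-membered ring is a cyclic urea: C7 stands between N2 and a second nitrogen, which bears a hydrogen, and that nitrogen is joined through a methylene group to C6. The three-membered ring is an aziridine made of N2, C3 and C6, and N2 carries no hydrogen. Which bonds change? C6-C3 breaks, which opens the aziridine at its carbon-carbon edge. C7-N2 breaks, which takes N2 out of the urea. C7-C6 forms, and C3-N2 rises to a double bond. The reacting atoms C7, C6, C3 and N2 form a ring of four atoms at the saddle point. What is new in the product? You get a four-membered lactam ring, closed by C7-C6, with C7 as its carbonyl carbon, and on C6 an imine nitrogen, N2, whose double bond ends in the methylene carbon C3. Both barriers count from the minimum at the reactant end of the path, at B3LYP-D3(BJ)/def2-SVP in the gas phase, with geometries and harmonic frequencies of that level; in this class one molecule passes through the saddle point. At absolute zero the vibrations still hold energy, the zero-point energy; its change up to the saddle point corrects the electronic barrier. The electronic barrier of this step, 94.0 kcal/mol, becomes 90.1 kcal/mol with zero-point energy: the correction amounts to -3.9 kcal/mol. Four in five of 151 counted steps of the class show a correction from -4.2 kcal/mol to -2.4 kcal/mol, median -3.2 kcal/mol; this step's correction lies inside that range. On a further step of the class take 3.2 kcal/mol off the electronic barrier and keep a margin of 1.0 kcal/mol: that held in at least four of five counted steps. Applied here the rule yields 90.8 kcal/mol, the calculation 90.1 kcal/mol; that leaves 0.7 kcal/mol, which is inside the margin.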